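`CC(C)/[CH:7]=[S+:5]/[O-:9].C/[CH:6]=[CH:2]/c1ccoc1`

Exam question: trace this reaction from the reactant end to the product end, naming the bonds that change, the height of its barrier and the order in which the new bonds form.

The reacting atoms form a ring of five atoms: C7, S5 and O9 from one partner, C2 and C6 from the other. The step as drawn is `CC(C)/[CH:7]=[S+:5]/[O-:9].C/[CH:6]=[CH:2]/c1ccoc1>>CC(C)[C@H:7]1[S:5][O:9][C@@H:2](c2ccoc2)[C@@H:6]1C`. As drawn, from left to right, this step is a 1,3-dipolar cycloaddition of a sulfine (a thiocarbonyl oxide) to an alkene.

The sulfine has C7 doubly bonded to S5, which bears a formal positive charge, and S5 singly bonded to O9, which bears a formal negative charge. C7 carries a hydrogen and an isopropyl group. The alkene has its double bond between C6 and C2. C6 carries a methyl group and a hydrogen, and C2 carries a hydrogen and a furan ring. In the product, S5 and O9 bear no formal charge. Its ring runs through C7, S5, O9, C2 and C6 and closes back at C7, and C7, C2 and C6 are stereocentres as drawn.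

Setting the two sides against each other, two bonds form: C7-C6 and O9-C2. C7-S5 drops to a single bond, and C6-C2 drops to a single bond. S5-O9 is drawn as a single bond on both sides. The new bonds join C7 to C6 on one side of the ring and O9 to C2 on the other. The transition state has the exo shape, with the methyl group on C6 as the reference.

For the path, energies are given in electronic energy at B3LYP-D3(BJ)/def2-SVP in the gas phase, unless something else is named, and a barrier is counted from the complex of the two partners. The bond orders are of Wiberg's kind, in the IAO basis.

The distances to watch are those between C7 and C6 and between O9 and C2. At 2% of the stretch of the path in which the bonds change the electronic energy at B3LYP-D3(BJ)/def2-SVP in the gas phase is 5.5 kcal/mol above the complex of the two partners, with C7-C6 at 2.67 Å (bond order 0.08), O9-C2 at 2.87 Å (0.04).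

Where on the path does the transition state lie? The transition state lies at 34% of the stretch of the path in which the bonds change.

How high does it stand? The calculation gives a barrier of 11.5 kcal/mol in electronic energy above the complex of the two partners at B3LYP-D3(BJ)/def2-SVP in the gas phase. A second calculation on the same geometry gives a barrier of 19.3 kcal/mol in electronic energy above the complex of the two partners at ωB97M-V/def2-TZVP//B3LYP-D3(BJ)/def2-SVP in the gas phase.

How far have the two forming bonds come at that saddle point? The two forming bonds have made 32% of their change in bond order at the transition state, on average: by that measure (under 40% early, over 60% late) it is early; where it lies on the way, in per cent of the stretch, is another measure.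

Do C7-C6 and O9-C2 change together or one after the other? Along the path O9-C2 lags behind C7-C6.

Which of the two has come further at the transition state? C7-C6 is further along than O9-C2 at the transition state.

At what point does each reach the middle of its change? C7-C6 reaches half of its change at 35% of the stretch of the path in which the bonds change, and O9-C2 reaches half of its change at 76% of that stretch.

The path runs in two stages through a single transition state, with no minimum between them.

Now the distance between O9 and C2 is the one to read. At 75% of the stretch of the path in which the bonds change the electronic energy at B3LYP-D3(BJ)/def2-SVP in the gas phase is 1.5 kcal/mol below the complex of the two partners, with C7-C6 at 1.60 Å (bond order 0.92), O9-C2 at 2.10 Å (0.44).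

The point at 75% of that stretch is not the path's end: its energy stands 29.2 kcal/mol above the minimum at the product end of the path. The step as a whole has a reaction energy of -30.7 kcal/mol in electronic energy between the minima at the two ends of the path at B3LYP-D3(BJ)/def2-SVP in the gas phase. A basis as small as def2-SVP describes oxidised sulfur poorly. B3LYP-D3(BJ)/def2-SVP puts this step's reaction energy too low: on the same geometries ωB97M-V/def2-TZVP gives -26.9 kcal/mol.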